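`C=C[C:8]#[N+:4][O-:2].CC/[CH:1]=[CH:7]/[N+](=O)[O-]>>C=C[C:8]1=[N:4][O:2][C@@H:7]([N+](=O)[O-])[C@@H:1]1CC`

`C=C[C:8]#[N+:4][O-:2].O=[N+]([O-])/[CH:7]=[CH:1]/C1CC1>>C=C[C:8]1=[N:4][O:2][C@H:7]([N+](=O)[O-])[C@H:1]1C1CC1`

The pair shown is made of two reactions of a single class: each time, from left to right as drawn, a 1,3-dipolar cycloaddition of a nitrile oxide to an alkene.

Both the ethyl member and the cyclopropyl member start from the same nitrile oxide, a chain in which O2 is bonded to N4, N4 is triple-bonded to C8, and C8 carries a vinyl group. In both, the other molecule on the left-hand side is an alkene with the double bond C1-C7, and C7 carries a nitro group. On the right-hand side of each reaction stands one molecule, made of those two. It holds a ring of five atoms: C8, N4, O2, C7 and C1. Two bonds form that the left-hand side does not have: C8-C1 and O2-C7. The triple bond C8-N4 is a double bond on the right-hand side, C1-C7 drops to a single bond, and the formal charges on N4 and O2 are gone. The one change between the members is the group on C1: an ethyl group in the ethyl member, a cyclopropyl group in the cyclopropyl member. On both sides that group sits directly on C1, an atom whose bonds change: an alkene carbon on the left-hand side, a ring carbon joined to C8 and C7 on the right-hand side.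

The reaction energies compared are electronic ones, for the gas phase; structures are not part of the comparison: reactants and products are those optimised at B3LYP-D3(BJ)/def2-SVP for both levels; either member's reaction energy is a difference between the separate, relaxed molecules of the two sides: right-hand side less left-hand side; reaction energies are ranked with their signs, the more negative being the lower, and not ranked at 1.0 kcal/mol or less apart.

At M06-2X/def2-TZVP the ethyl member shows a reaction energy of -46.0 kcal/mol, the cyclopropyl member one of -44.1 kcal/mol: a difference of 1.9 kcal/mol, and the ethyl member lies lower.

The reaction energies at ωB97M-V/def2-TZVP are -50.4 kcal/mol (the ethyl member) and -48.8 kcal/mol (the cyclopropyl member): the ethyl member is lower in reaction energy by 1.6 kcal/mol.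

The difference, the cyclopropyl member's reaction energy less the ethyl member's, is what a formal exchange would cost or give: the cyclopropyl member's reaction forwards together with the ethyl member's backwards.

The shifts from M06-2X/def2-TZVP to ωB97M-V/def2-TZVP are -4.4 kcal/mol (the ethyl member) and -4.7 kcal/mol (the cyclopropyl member); that takes the difference from +1.9 kcal/mol to +1.6 kcal/mol: a change of 0.3 kcal/mol.

The count for this class covers 935 pairs built from 1,017 reactions: signs aside, the median is 4.2 kcal/mol for a reaction energy's shift and 0.3 kcal/mol for a difference's change, and 0.6 kcal/mol bounds the change in eight pairs out of ten; a lower member can be named at M06-2X/def2-TZVP in 644 pairs: at ωB97M-V/def2-TZVP the same member is lower in 606, the other in none, and the call is too close in 38; the pairs counted for the class include this pair.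

In the case of one more pair from this class, the difference at ωB97M-V/def2-TZVP can be put equal to the one at M06-2X/def2-TZVP, a rule that is off by 0.6 kcal/mol or less eight times out of ten; in 606 of the 644 ranked pairs the lower member stays the same; a difference changes by 0.3 kcal/mol in the median, a reaction energy on its own shifts by 4.2 kcal/mol: at least twice as much; agreement between the two settings is counted; the accuracy of either level is a separate matter.

This pair's own difference changes by 0.3 kcal/mol between the two settings, within the rule's 0.6 kcal/mol; the ranking is the same both times: the ethyl member lies lower at M06-2X/def2-TZVP and at ωB97M-V/def2-TZVP.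

How often such an estimate holds was counted on some computed cases of the class; for further cases it may hold less often.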